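Which bonds have to be made and broken in `FC(F)[CH2:7][OH:4].C1CC[C:9](=[O:1])C1>>FC(F)[CH:7]=[O:4].C1CC[CH:9]([OH:1])C1`? H7-C9 and H4-O1 form, and H7-C7 and O4-H4 break. That makes two bonds formed and two broken, and each of the four has a hydrogen at one end. Beside them, C7-O4 rises to a double bond and C9-O1 drops to a single bond.

Where do the two hydrogens start? Both belong to the alcohol on the left of the arrow. H4 is the hydroxyl hydrogen on O4. H7 is one of the two hydrogens on C7, the carbon that carries O4. C7 is also joined to the carbon that bears the two fluorine atoms.

Where do they end up? Both end up on the ketone. C9 is the carbonyl carbon of the five-membered ring, and O1 is the carbonyl oxygen on it. H7 ends on C9 and H4 ends on O1. In the product C9 bears the former H7 and the hydroxyl group made of O1 and the former H4.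

What is left of each molecule? The alcohol gives up H4 and H7 and leaves as the aldehyde `[O:4]=[CH:7]C(F)F`, with the difluoromethyl group still on C7. The ketone takes them up and leaves as the alcohol `OC1CCCC1`, its five-membered ring intact. No carbon-carbon bond changes, and the two fluorine atoms take part in no bond change. Each side of the arrow holds two separate molecules, one alcohol and one carbonyl compound.

How high is the barrier of this step?

Energies are electronic, at B3LYP-D3(BJ)/def2-SVP; the barrier is counted from the complex of the two partners; each number in a solvent rests on single points at the gas-phase geometries and is set against the gas phase; 0.5 kcal/mol or less counts as about the same. The calculation finds a barrier of 39.7 kcal/mol in the gas phase. In the conductor-like model acetonitrile lowers the barrier by 0.5 kcal/mol and toluene lowers it by 0.2 kcal/mol: both count as about the same as in the gas phase. In SMD acetonitrile lowers the barrier by 0.7 kcal/mol and toluene leaves it unchanged to the tenth of a kcal/mol: the second counts as about the same as in the gas phase. For each solvent the two continuum models, the conductor-like one and SMD, give barriers within 0.5 kcal/mol of each other.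

Which atoms of the step are the labelled ones?

Charges are IAO charges. The named atoms are C7, O4, H4 and H7 of the alcohol and C9 and O1 of the ketone, and at them H7-C9 and H4-O1 form, H7-C7 and O4-H4 break, C7-O4 rises to a double bond and C9-O1 drops to a single bond. Signs aside, the named atoms bear 0.18 e less charge at the transition state than at the reactant end of the path. In every 100 steps computed alike whose named atoms bear over 0.10 e less charge, signs aside, at the transition state, acetonitrile in the conductor-like model lowers the barrier in 31, raises it in 34 and leaves it about the same in 35: this step belongs to the 35 with about the same barrier; in SMD acetonitrile lowers this step's barrier.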